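`c1ccc([N-:3][N+:7]#[CH:6])cc1.C[C:1]#[CH:4]>>C[c:1]1[n:3](-c2ccccc2)[n:7][cH:6][cH:4]1`

`c1ccc([N-:3][N+:7]#[CH:6])cc1.COC[C:1]#[CH:4]>>COC[c:1]1[n:3](-c2ccccc2)[n:7][cH:6][cH:4]1`

The two reactions shown share their class: either one, taken from left to right as drawn, is a 1,3-dipolar cycloaddition of a nitrile imine to an alkyne.

Both reactions have the same nitrile imine on the left-hand side: a chain of C6, N7 and N3, with a phenyl group on N3, a formal negative charge on N3, a formal positive charge on N7, and a triple bond between N7 and C6. Its partner in both cases is a terminal alkyne, with C4 as the end carbon bearing hydrogen and C1 as the inner carbon. The right-hand side of each reaction holds one neutral molecule, a pyrazole whose five ring atoms run C1, N3, N7, C6, C4. Two bonds form, C6-C4 and N3-C1, and these close the ring; no bond between two atoms is gone. C6-N7 and C4-C1, triple bonds on the left-hand side, are ring bonds on the right-hand side. The changed group sits on C1, an atom whose bonds change, on both sides of each reaction. In the methyl member it is a methyl group. In the methoxymethyl member it is a methoxymethyl group, attached through its methylene carbon, which places the oxygen one atom away from C1.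

Which member has the lower, that is the more negative, reaction energy is said only for differences above 1.0 kcal/mol; for both members the reaction energy is taken between the separate, relaxed molecules of the two sides, right-hand side less left-hand side; the four reaction energies are computed at B3LYP-D3(BJ)/def2-SVP for the gas phase; neither kind of energy has structures of its own: structures and harmonic frequencies are those of B3LYP-D3(BJ)/def2-SVP; in the zero-point-corrected energy each molecule's electronic energy is raised by the zero-point energy of its harmonic vibrations.

In electronic energy the methyl member shows a reaction energy of -106.1 kcal/mol, the methoxymethyl member one of -111.1 kcal/mol: a difference of 5.0 kcal/mol, and the methoxymethyl member lies lower.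

The methyl member has a reaction energy of -99.4 kcal/mol in the zero-point-corrected energy, the methoxymethyl member one of -104.4 kcal/mol: the methoxymethyl member is lower in reaction energy by 5.0 kcal/mol.

The difference, the methoxymethyl member's reaction energy less the methyl member's, is what a formal exchange would cost or give: the methoxymethyl member's reaction forwards together with the methyl member's backwards.

As the kind of energy changes, the methyl member's reaction energy shifts by +6.7 kcal/mol, the methoxymethyl member's by +6.7 kcal/mol; the difference is -5.0 kcal/mol both times: unchanged to the tenth.

In this class, where 190 pairs of 199 reactions are counted, the median sizes are 5.9 kcal/mol for the shift of a reaction energy and 0.1 kcal/mol for the change of a difference; in eight pairs out of ten the change stays at 0.4 kcal/mol or less; ranking is possible in electronic energy for 136 pairs: in the zero-point-corrected energy the ranking comes out the same in 135, opposite in none, too close to call in 1; this pair was itself counted for the class.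

If a further pair from the class is to be judged, take the difference as it stands in electronic energy and use that value in the zero-point-corrected energy: eight pairs out of ten stay within 0.4 kcal/mol; the ranking is kept in 135 of 136 ranked pairs; one reaction energy alone shifts by 5.9 kcal/mol in the median, at least double the 0.1 kcal/mol of a difference; the counts compare one setting with the other and give no verdict on the harmonic treatment.

The rule holds exactly here: the difference is the same to the tenth at both settings; the methoxymethyl member stays the lower member, in electronic energy and in the zero-point-corrected energy.

How often such an estimate holds was counted on some computed cases of the class; for further cases it may hold less often.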